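`O=C(c1cc[c:2]([N:3]=[N+:1]=[N-:6])[n:8]c1)C(F)(F)F>>O=C(c1cc[c:2]2[n:3][n:1][n:6][n:8]2c1)C(F)(F)F`

`c1coc(-c2cc[c:2]([N:3]=[N+:1]=[N-:6])[n:8]c2)n1>>c1coc(-c2cc[c:2]3[n:3][n:1][n:6][n:8]3c2)n1`

The pair shown is made of two reactions of a single class: each time, from left to right as drawn, an azide-tetrazole ring closure.

Same in both the trifluoroacetyl member and the oxazol-2-yl member: a six-membered ring with the ring nitrogen N8 next to C2, and on C2 an azide chain, N3 then N1 then N6, with N3 as the atom bonded to C2. Apart from one group, that is the whole left-hand side. On the right-hand side of each reaction the open chain is gone. N6 is bonded to N8, and C2, N3, N1, N6 and N8 make up a five-membered tetrazole ring that shares C2 and N8 with the six-membered ring. N8-N6 is the one bond that forms. Nothing is drawn as breaking: every connection of the left-hand side is still there on the right. On the left, C2-N3 is drawn single and N1-N6 double, with a formal plus on N1 and a formal minus on N6. On the right, both are bonds of the tetrazole ring and the formal charges are gone.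

Now the one group that is changed. The trifluoroacetyl member has a carbonyl carbon bonded to the six-membered ring and to a trifluoromethyl group. The oxazol-2-yl member has a five-membered ring there, attached through the carbon between its oxygen and its nitrogen. In both members and on both sides, the group stands on the same ring carbon, which is neither C2 nor N8 and is next to neither: one unlabelled ring carbon lies between it and N8, two between it and C2.

Lower means further towards the negative; at 1.0 kcal/mol or less apart, two reaction energies are too close to call; both reaction energies are defined alike: the difference between the reactant and the product, each at its lowest located minimum, with the left-hand side subtracted; the reaction energies compared are electronic ones, for the gas phase; the four numbers rest on the structures optimised at B3LYP-D3(BJ)/def2-SVP.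

For the reaction energy at B3LYP/def2-SVP the calculation returns 4.3 kcal/mol for the trifluoroacetyl member and 2.9 kcal/mol for the oxazol-2-yl member; the two differ by 1.4 kcal/mol, with the oxazol-2-yl member the lower.

The trifluoroacetyl member has a reaction energy of 3.5 kcal/mol at B3LYP-D3(BJ)/def2-SVP, the oxazol-2-yl member one of 2.1 kcal/mol; the difference comes to 1.4 kcal/mol, and the lower value belongs to the oxazol-2-yl member.

The difference, the oxazol-2-yl member's reaction energy less the trifluoroacetyl member's, is itself a reaction energy: that of a formal exchange, the oxazol-2-yl member's reaction run forwards and the trifluoroacetyl member's run backwards.

The shifts from B3LYP/def2-SVP to B3LYP-D3(BJ)/def2-SVP are -0.8 kcal/mol (the trifluoroacetyl member) and -0.8 kcal/mol (the oxazol-2-yl member); the difference is -1.4 kcal/mol both times: unchanged to the tenth.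

The count for this class covers 447 pairs built from 391 reactions: this change of level shifts a reaction energy by 0.7 kcal/mol and the difference within a pair by 0.1 kcal/mol, median sizes; in eight pairs out of ten the difference changes by at most 0.1 kcal/mol; a lower member is named at B3LYP/def2-SVP in 166 pairs; at B3LYP-D3(BJ)/def2-SVP that member stays lower in 159, gives way in none, and the call is too close in 7; the pairs counted for the class include this pair.

For one more pair from the class, no correction is applied: the difference at B3LYP/def2-SVP is taken over at B3LYP-D3(BJ)/def2-SVP, and eight times out of ten that misses by 0.1 kcal/mol or less; the lower member stays the lower in 159 of 166 pairs that can be ranked; single reaction energies are shifted at least twice as much, 0.7 kcal/mol against 0.1 kcal/mol in the median; whether either level is right in itself, these counts do not say.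

In this pair the difference is the same to the tenth at both settings, within the rule's 0.1 kcal/mol; and the oxazol-2-yl member keeps the lower reaction energy from B3LYP/def2-SVP to B3LYP-D3(BJ)/def2-SVP.

How often such an estimate holds was counted on some computed cases of the class; for further cases it may hold less often.

On the same geometries the more reliable ωB97M-V/def2-TZVP gives reaction energies of -2.3 kcal/mol for the trifluoroacetyl member and -3.7 kcal/mol for the oxazol-2-yl member. In electronic energy the step for the oxazol-2-yl member is therefore downhill, not uphill. Whether the step for the trifluoroacetyl member is uphill or downhill therefore depends on the level.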